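Question: how high is the barrier of the addition of `N#CC#[N+][O-]` to `CO/C=C/C=O`, and what has to be named along with the number?

Start from the drawn structures. In `N#C[C:6]#[N+:3][O-:8]` the carbon C6 bears a cyano group and is bonded to N3, which carries the formal positive charge, and O8 carries the negative one. In `CO/[CH:2]=[CH:5]/C=O` the carbon C2 bears a methoxy group and C5 bears the aldehyde group. The new bonds are C6-C2 and O8-C5. They close the isoxazoline ring of `CO[C@H]1C(C#N)=NO[C@@H]1C=O`. At the transition state the reacting atoms form a ring of five atoms, and the aldehyde carbonyl group is s-cis to the reacting C2-C5 double bond.

From the structures, the forecaster reasoned that the cyano group pulls electron density out of the dipole and makes its carbon end electrophilic. The forecaster thought that methoxy and aldehyde polarize the alkene from its two ends, and that such a pairing should give a low barrier. It reasoned that the s-cis arrangement would cost a small penalty. For the reaction energy the forecaster argued that two pi bonds would be traded for two sigma bonds in a ring under little tension, so a large release of energy was expected.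

Now the convention: energies are given in electronic energy at ωB97M-V/def2-TZVP//B3LYP-D3(BJ)/def2-SVP in the gas phase, unless something else is named, and a barrier is counted from the separated molecules. For the climb to the saddle point the calculation finds an 18.3 kcal/mol barrier in electronic energy above the separated molecules at ωB97M-V/def2-TZVP//B3LYP-D3(BJ)/def2-SVP in the gas phase. On this height, the blind forecast of 12.0 kcal/mol for the barrier in electronic energy above the separated molecules at ωB97M-V/def2-TZVP//B3LYP-D3(BJ)/def2-SVP in the gas phase came out 6.3 kcal/mol too low. The product side is reached with a reaction energy of -39.5 kcal/mol in electronic energy between the separate, relaxed molecules of the two sides at ωB97M-V/def2-TZVP//B3LYP-D3(BJ)/def2-SVP in the gas phase. The blind forecast of -47.0 kcal/mol for the reaction energy in electronic energy between the separate, relaxed molecules of the two sides at ωB97M-V/def2-TZVP//B3LYP-D3(BJ)/def2-SVP in the gas phase came out 7.5 kcal/mol too low.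

The starting point of the count comes next. The two partners form a complex, and from that zero the same saddle point shows a 21.8 kcal/mol barrier in electronic energy above the complex of the two partners at ωB97M-V/def2-TZVP//B3LYP-D3(BJ)/def2-SVP in the gas phase. At the level of the geometry, counted from the complex of the two partners the barrier in electronic energy at B3LYP-D3(BJ)/def2-SVP in the gas phase is 5.9 kcal/mol higher than counted from the separated molecules. The depth of the complex is no sharp number here: in a double-zeta basis close partners borrow each other's basis functions, and that lowers both the complex and the transition state by a few kcal/mol against the separated molecules.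

Then the level of theory. With nothing re-optimised, on the geometries optimised at B3LYP-D3(BJ)/def2-SVP, the saddle point's and those of the minima on both sides, the barrier in electronic energy above the separated molecules in the gas phase comes to 14.1 kcal/mol at B3LYP-D3(BJ)/def2-SVP, 14.6 kcal/mol at PBE0-D3(BJ)/def2-SVP, 19.4 kcal/mol at ωB97X-D/6-311+G(d,p), 18.0 kcal/mol at ωB97X-D/def2-SVP and 18.3 kcal/mol at ωB97M-V/def2-TZVP. Against the geometry's own level, going from B3LYP-D3(BJ)/def2-SVP to PBE0-D3(BJ)/def2-SVP//B3LYP-D3(BJ)/def2-SVP, in electronic energy in the gas phase, moves the barrier, counted from the separated molecules, by 0.4 kcal/mol, which counts as about the same. With a range-separated functional in the same basis, going from B3LYP-D3(BJ)/def2-SVP to ωB97X-D/def2-SVP//B3LYP-D3(BJ)/def2-SVP, in electronic energy in the gas phase, raises the barrier, counted from the separated molecules, by 3.9 kcal/mol. In the other basis, going from B3LYP-D3(BJ)/def2-SVP to ωB97X-D/6-311+G(d,p)//B3LYP-D3(BJ)/def2-SVP, in electronic energy in the gas phase, raises the barrier, counted from the separated molecules, by 5.2 kcal/mol.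

The medium is the remaining setting. For acetonitrile, going from the gas phase to a conductor-like polarizable continuum model of acetonitrile at B3LYP-D3(BJ)/def2-SVP, in electronic energy, raises the barrier, counted from the separated molecules, by 2.5 kcal/mol, and going from the gas phase to the SMD (solvation model based on density) continuum model of acetonitrile at B3LYP-D3(BJ)/def2-SVP, in electronic energy, raises the barrier, counted from the separated molecules, by 1.9 kcal/mol. For toluene, going from the gas phase to a conductor-like polarizable continuum model of toluene at B3LYP-D3(BJ)/def2-SVP, in electronic energy, raises the barrier, counted from the separated molecules, by 1.3 kcal/mol, and going from the gas phase to the SMD (solvation model based on density) continuum model of toluene at B3LYP-D3(BJ)/def2-SVP, in electronic energy, raises the barrier, counted from the separated molecules, by 1.8 kcal/mol.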